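In `CS/[CH:7]=[CH:4]/[CH:3]=[CH2:1].FC(F)[CH:8]=[O:6]>>CS[C@H:7]1[CH:4]=[CH:3][CH2:1][O:6][C@@H:8]1C(F)F`, two bonds have to be made: C7-C8 and C1-O6. C7-C4 drops to a single bond. C3-C1 drops to a single bond as well, and so does C8-O6, the carbon-oxygen bond of the aldehyde, while C4-C3 rises to a double bond. C7 carries the sulfur of the methylsulfanyl group and C8 carries the difluoromethyl group, so these two substituents end up on neighbouring atoms of the product. That product holds a six-membered ring of C7, C4, C3, C1, O6 and C8. The step drawn here, read from left to right, is a hetero-Diels-Alder reaction of a diene with a heterodienophile. The saddle point and the minima on both sides were optimised at B3LYP-D3(BJ)/def2-SVP, and every other level named below is a single point on those geometries. At the saddle point the reacting atoms form a ring of six atoms, and the arrangement is exo. How high is the barrier at the level that found these structures? And how far does that number differ once the energies come from other levels?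

Unless something else is named, barriers are counted from the separated molecules and given in electronic energy, in the gas phase, at B3LYP-D3(BJ)/def2-SVP. At the level of the geometries, the step has a barrier that comes to 14.7 kcal/mol above the separated molecules, in electronic energy at B3LYP-D3(BJ)/def2-SVP in the gas phase. The energy of the whole reaction at this point of the comparison is a -30.9 kcal/mol reaction energy between the separate, relaxed molecules of the two sides, in electronic energy at B3LYP-D3(BJ)/def2-SVP in the gas phase.

Next in line is B3LYP/def2-SVP, which shares its basis set with the level of the geometries. The single-point calculation returns a barrier that comes to 23.9 kcal/mol above the separated molecules, in electronic energy at B3LYP/def2-SVP//B3LYP-D3(BJ)/def2-SVP in the gas phase. For the overall reaction it gives a -22.9 kcal/mol reaction energy between the separate, relaxed molecules of the two sides, in electronic energy at B3LYP/def2-SVP//B3LYP-D3(BJ)/def2-SVP in the gas phase. What is the shift in the barrier? Set against B3LYP-D3(BJ)/def2-SVP, B3LYP/def2-SVP//B3LYP-D3(BJ)/def2-SVP raises the barrier, counted from the separated molecules, by 9.2 kcal/mol; both barriers are in electronic energy in the gas phase.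

The two remaining levels share a second basis set between them. With PBE0-D3(BJ)/def2-TZVP comes a barrier that comes to 19.0 kcal/mol above the separated molecules, in electronic energy at PBE0-D3(BJ)/def2-TZVP//B3LYP-D3(BJ)/def2-SVP in the gas phase, and the overall reaction carries a -31.3 kcal/mol reaction energy between the separate, relaxed molecules of the two sides, in electronic energy at PBE0-D3(BJ)/def2-TZVP//B3LYP-D3(BJ)/def2-SVP in the gas phase. The shift for this pair of numbers can be stated directly: set against B3LYP-D3(BJ)/def2-SVP, PBE0-D3(BJ)/def2-TZVP//B3LYP-D3(BJ)/def2-SVP raises the barrier, counted from the separated molecules, by 4.3 kcal/mol; both barriers are in electronic energy in the gas phase.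

The final single point yields a barrier that comes to 22.9 kcal/mol above the separated molecules, in electronic energy at ωB97M-V/def2-TZVP//B3LYP-D3(BJ)/def2-SVP in the gas phase. The overall reaction here comes with a -30.6 kcal/mol reaction energy between the separate, relaxed molecules of the two sides, in electronic energy at ωB97M-V/def2-TZVP//B3LYP-D3(BJ)/def2-SVP in the gas phase. What remains is the shift for this final level. Set against B3LYP-D3(BJ)/def2-SVP, ωB97M-V/def2-TZVP//B3LYP-D3(BJ)/def2-SVP raises the barrier, counted from the separated molecules, by 8.2 kcal/mol; both barriers are in electronic energy in the gas phase.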